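Which bonds have to be made, and which have to give way, in this reaction: `CC(C)/[CH:6]=[S+:5]/[O-:9].C/[CH:1]=[CH:7]\c1ccco1>>CC(C)[C@H:6]1[S:5][O:9][C@H:7](c2ccco2)[C@@H:1]1C`? The step drawn here, read from left to right, is a 1,3-dipolar cycloaddition of a sulfine (a thiocarbonyl oxide) to an alkene.

Start with the new bonds. C6-C1 forms, and it joins the carbon of the sulfine to one alkene carbon. O9-C7 forms, and it joins the sulfine oxygen to the other alkene carbon. And the old bonds? C6-S5 drops to a single bond, and C1-C7 drops to a single bond. S5-O9 is drawn as a single bond on both sides of the arrow.

Now look at each molecule. What is on the left? The sulfine is a chain of three atoms, C6, S5 and O9, with sulfur in the middle. S5 carries the formal plus charge and O9 the formal minus charge. C6 bears one hydrogen and an isopropyl group. And its partner? It is an open-chain alkene. C1 bears a hydrogen and a methyl group. C7 bears a hydrogen and a furan ring, attached through the ring carbon next to the furan oxygen. As drawn, the methyl group and the furan ring stand cis across the double bond.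

The transition state of this step is exo, and at that saddle point the reacting atoms form a ring of five atoms.

What do you have on the right? You have a neutral ring of five atoms, closed through sulfur and oxygen, in which C6 keeps its isopropyl group, C1 its methyl group and C7 its furan ring, and all three carbons are stereocentres as drawn.

On geometries from B3LYP-D3(BJ)/def2-SVP throughout: electronic energies in the gas phase, with barriers from the separated molecules. This step's barrier is 19.4 kcal/mol at B3LYP/def2-SVP and 8.8 kcal/mol at B3LYP-D3(BJ)/def2-SVP: it moves by -10.6 kcal/mol. The class's own record, 423 steps computed alike: a median move of -10.3 kcal/mol, eight of ten from -12.4 kcal/mol to -8.1 kcal/mol: this step lies inside that span. In eight of ten or more of these steps the class's median, added to the barrier at B3LYP/def2-SVP, gave the barrier at B3LYP-D3(BJ)/def2-SVP to within 2.2 kcal/mol: on a next step of the class computed alike allow for that much. On this step itself 19.4 kcal/mol with the median added gives 9.1 kcal/mol, 0.3 kcal/mol from the 8.8 kcal/mol at B3LYP-D3(BJ)/def2-SVP: within that allowance. Oxidised sulfur needs a larger basis than def2-SVP. This step's barrier is better taken from ωB97M-V/def2-TZVP, which on the same geometries gives 20.9 kcal/mol.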